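In `C[Si](C)(C)[C:11]1=[CH:6][C@H:1]2[O:9][C:10](=O)[C@@H:3]1[C:8](Br)=[CH:7]2>>C[Si](C)(C)[c:11]1[cH:6][cH:1][cH:7][c:8](Br)[cH:3]1.O=[C:10]=[O:9]`, the bonds that have to go are C3-C10 and C1-O9, and no two atoms that stand apart on the left are joined on the right. As drawn, from left to right, this step is a retro-Diels-Alder loss of carbon dioxide from the bicyclic adduct of a 2-pyrone and an alkyne. The left side is one molecule, a bicycle built of six-membered rings. C1 and C3 are its bridgeheads, each carrying one hydrogen, and three bridges of two atoms join them: C6 and C11, C7 and C8, O9 and C10. The two carbon bridges hold the drawn double bonds C11-C6 and C8-C7. C11 carries the trimethylsilyl group, C8 carries the bromine, and both of these carbons are bonded to C3. The third bridge is an ester link: O9 is bonded to C1, while C10 is bonded to C3 and carries a carbonyl oxygen. The right side has two molecules. Carbon dioxide holds C10, O9 and the carbonyl oxygen, and O9-C10 rises to a double bond. The other molecule is a benzene ring running C1, C6, C11, C3, C8, C7, in which the trimethylsilyl group and the bromine stand meta to each other, with C3 between them. Both levels are run on one set of geometries, from B3LYP-D3(BJ)/def2-SVP; the energies are electronic, in the gas phase; a reaction energy is the difference between the separate, relaxed molecules of the two sides. This step's reaction energy is -43.9 kcal/mol at M06-2X/def2-TZVP and -41.4 kcal/mol at ωB97M-V/def2-TZVP; that is a shift of +2.5 kcal/mol. Over 367 counted steps of this class, the same change of level shifts the reaction energy by +2.7 kcal/mol in the median, by +2.4 kcal/mol to +3.2 kcal/mol in eight of ten; among those counted, this step lies inside that span. As to a further step of the class, the reaction energy at ωB97M-V/def2-TZVP is estimated as the one at M06-2X/def2-TZVP plus 2.7 kcal/mol, usually to within 0.5 kcal/mol (how far the span above reaches from its median); the margin tells how well the one level can stand in for the other in this class, not how accurate either is. Applied to this step, the rule turns -43.9 kcal/mol into -41.2 kcal/mol (plus 2.7 kcal/mol), where ωB97M-V/def2-TZVP gives -41.4 kcal/mol; the difference, 0.2 kcal/mol, is inside the margin.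

How often such an estimate holds was counted on some computed cases of the class; for further cases it may hold less often.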